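The methyl member: `C[C@:1]12[CH:7]=[CH:9][C@H:4]([CH2:10][CH2:2]1)[C:5]([N+](=O)[O-])=[C:3]2C(F)(F)F>>C[c:1]1[cH:7][cH:9][cH:4][c:5]([N+](=O)[O-])[c:3]1C(F)(F)F.[CH2:10]=[CH2:2]`

The chloro member: `O=[N+]([O-])[C:5]1=[C:3](C(F)(F)F)[C@@:1]2(Cl)[CH:7]=[CH:9][C@@H:4]1[CH2:10][CH2:2]2>>O=[N+]([O-])[c:5]1[cH:4][cH:9][cH:7][c:1](Cl)[c:3]1C(F)(F)F.[CH2:10]=[CH2:2]`

Each of the two reactions drawn here, read from left to right, is a retro-Diels-Alder loss of an alkene from a bicyclooctadiene to an arene.

The methyl member and the chloro member share one carbon skeleton and one set of bond changes. Each reactant is a bicyclic frame in which two bridgehead carbons are joined by three bridges of two carbons each. The bridgeheads are C1 and C4, and C4 carries a hydrogen. One bridge, C7 and C9, is an alkene with a hydrogen on each carbon. Another bridge, C3 and C5, is also an alkene: C3 bears the trifluoromethyl group and C5 the nitro group. The remaining bridge, C2 and C10, consists of two methylene carbons. Read from left to right, two bonds break, C1-C2 and C4-C10, and the drawing shows no new bond between atoms that were previously apart. C10-C2 rises to a double bond, and this bridge leaves as ethene. The atoms C1, C7, C9, C4, C5 and C3 stay bonded in a ring, which is now an arene. The one group that differs stands on the bridgehead C1: a methyl group in the methyl member, a chlorine atom in the chloro member. This group sits directly on a reacting atom, the carbon that gives up its bond to C2. In the arene product, the trifluoromethyl group on C3 lies between the varied group on C1 and the nitro group on C5.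

Two barriers that lie 1.0 kcal/mol or less apart count as too close to call; the geometries come from the gas phase for both media; both members' barriers are counted from the reactant at its lowest located minimum; the numbers compared are electronic energies at B3LYP-D3(BJ)/def2-SVP.

In the gas phase the calculation gives 28.5 kcal/mol for the methyl member and 29.2 kcal/mol for the chloro member: 0.7 kcal/mol apart, and so too close to call.

The methyl member comes to a barrier of 28.1 kcal/mol in a conductor-like polarizable continuum model of acetonitrile, the chloro member to one of 29.4 kcal/mol, a gap of 1.3 kcal/mol with the methyl member as the lower.

Going from the gas phase to the conductor-like model of acetonitrile, the barrier of the methyl member moves by -0.4 kcal/mol, that of the chloro member by +0.2 kcal/mol; the gap, the chloro member's barrier less the methyl member's, goes from +0.7 kcal/mol to +1.3 kcal/mol: a move of 0.6 kcal/mol.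

Among 130 counted pairs that 110 reactions of the class form, the same change of medium moves a barrier by 0.6 kcal/mol in the median and a pair's gap by 0.3 kcal/mol, sizes without sign; eight of ten gaps move by 0.8 kcal/mol or less; taken over the 61 pairs whose gap is called in the gas phase: the same order in the conductor-like model of acetonitrile in 59, the other order in none, too close to call in 2; this pair is among those counted.

Turning to a further pair of the class, the gap in the conductor-like model of acetonitrile is estimated as the gap in the gas phase, plus or minus 0.8 kcal/mol in eight cases of ten; a single barrier is another matter: its median move, 0.6 kcal/mol, is at least twice the gap's, 0.3 kcal/mol; what is counted is what the change of medium does to a pair's gap, not the error of the continuum model.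

The gap of this pair moves by 0.6 kcal/mol, which lies within the 0.8 kcal/mol that covers eight cases of ten; in the gas phase the two are too close to call; in the conductor-like model of acetonitrile the methyl member has the lower barrier.

How often such an estimate holds was counted on some computed cases of the class; for further cases it may hold less often.

B3LYP-D3(BJ)/def2-SVP puts the gas-phase barriers too low: on the same geometries ωB97M-V/def2-TZVP gives 35.5 kcal/mol for the methyl member and 36.5 kcal/mol for the chloro member.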